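How far along its path does the saddle point of this step lie, and does the step go with the others of its class?

Let us take it slowly and begin at the reactant end of the path, before any bond has started to change. The reaction as drawn is `CC(=O)[N-:1][N+:6](C)=[CH2:2].O=[N+]([O-])[CH:7]=[CH2:5]>>CC(=O)[N:1]1[N:6](C)[CH2:2][CH2:5][C@H:7]1[N+](=O)[O-]`. The step drawn here, read from left to right, is a 1,3-dipolar cycloaddition of an azomethine imine to an alkene.

Look at each molecule in turn. The azomethine imine is `CC(=O)[N-:1][N+:6](C)=[CH2:2]`. Its three reacting atoms form a chain: N1, N6 and C2. N1 carries a formal negative charge and bears an acetyl group. N6 carries a formal positive charge, bears a methyl group and is double-bonded to C2. C2 is a methylene end, with two hydrogens and no other group. The alkene is `O=[N+]([O-])[CH:7]=[CH2:5]`. Its double bond joins C5 and C7. C5 is a methylene end as well. C7 bears a nitro group and one hydrogen.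

Now walk across the arrow with the labels in hand. The methylene end C2 of the one molecule meets the methylene end C5 of the other, and C2-C5 forms. At the opposite end of the chain, N1 meets C7, and N1-C7 forms. Those are the two new bonds. C2-N6 drops to a single bond, and C5-C7 drops to a single bond. The formal charges on N1 and N6 are gone at the product end, where both nitrogens are neutral.

The product is `CC(=O)[N:1]1[N:6](C)[CH2:2][CH2:5][C@H:7]1[N+](=O)[O-]`. Its ring has five atoms: N1, N6, C2, C5 and C7. Read around it slowly. N1 keeps its acetyl group, N6 keeps its methyl group, and the two nitrogens stay bonded to each other. C2 and C5 are now neighbouring methylene units. C7 stands between N1 and C5, keeps its nitro group and its hydrogen, and is drawn as a defined stereocentre. The acetyl group and the nitro group thus end up on neighbouring ring atoms, N1 and C7.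

The transition state of this step has the exo shape. On the path from the saddle point down to both ends, the two bonds to watch are C2-C5 and N1-C7.

At B3LYP-D3(BJ)/def2-SVP in the gas phase: electronic energies, counted from the complex of the two partners; a bond's progress is the share made of its change in Wiberg bond order between the path's two ends. This step's barrier is 4.4 kcal/mol and its reaction energy -40.9 kcal/mol. The saddle point in numbers: C2-C5 2.14 Å (bond order 0.38) and N1-C7 2.40 Å (bond order 0.21). On the mean the two forming bonds have come 27% of their way at the saddle point; the 120 steps of its class computed alike show a median of 31%, eight of ten between 27% and 34%: this step lies at the lower edge of that span, within a point of its end. These steps split at their median reaction energy, -37.5 kcal/mol: the more downhill half has its saddle points at a median of 31%, the other half at 32%: within a point of each other: in this class the two halves do not part; this step is of the more downhill half. Three classes, computed alike and ordered by their median reaction energies, each with that median and, behind it, the median of how far the bonds have come at its saddle points: this step's own class, 120 steps: -37.5 kcal/mol, 31%; 195 steps of the kind a rearrangement of an isocyanide to a nitrile: -19.3 kcal/mol, 61%; 158 steps of the kind a loss of carbon monoxide from a furan-2,3-dione to an alpha-oxoketene: +18.8 kcal/mol, 69%. In this step's class the bonds have come within 4 points of the class's median in eight of ten or more of the steps: so much to allow for on a next step of the class.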